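How high is the barrier for this step? I turn to the drawing: `[Pd+:2](<-[OH:6][B-:1](O)(O)[c:3]1cccs1)([c:4]1c(n(nc1-c1ccccc1)-c1scc(n1)C(=O)O)-c1ccccc1)<-[P:5](C(C)(C)C)(C(C)(C)C)C>>[Pd:2](<-[P:5](C)(C(C)(C)C)C(C)(C)C)([c:4]1c(-c2ccccc2)nn(-c2nc(C(=O)O)cs2)c1-c1ccccc1)([c:3]1sccc1)<-[OH:6][B:1](O)O`. The drawing shows a transmetalation from boron to palladium. Pd2-C3 forms and C3-B1 breaks. The energies and coordinates are those of a neural network potential named OrbMol v2. I start at the metal. The drawing puts a positive charge on Pd2 and a negative charge on B1. Pd2 carries di-tert-butylmethylphosphine through P5. Pd2 also holds a pyrazole ring through C4, with a phenyl group on each side of C4. A thiazole ring with a carboxylic acid sits on one ring nitrogen. O6 is a hydroxyl oxygen that links Pd2 to B1. B1 also carries two hydroxyl groups and a thiophene ring, and C3 is the ring carbon beside sulfur. At the start C3 is bound to B1 and already reaches the fourth site on Pd2.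

The forecaster saw a tight ion pair held within one molecule, with the four-membered ring of Pd2, O6, B1 and C3 already preformed, and judged that little reorganisation was needed. The thienyl group looked electron-rich at its attachment carbon and a good migrating group, the borate was activated by its negative charge, and the cationic metal was a strong electrophile. The methyl on the phosphine left enough room even beside the pyrazolyl group, and this led the forecaster to a low barrier. The saddle point was placed early to midway, with the new bond to palladium almost formed and the bond to boron stretched only modestly. The end was judged strongly downhill, as a neutral diorganopalladium with neutral boric acid held through O6 cancelled the charge separation. Thienyl sitting opposite the donating phosphine, the weak hold on boric acid and the loss of the boron–carbon bond were taken to temper that gain. The carboxylic acid was dismissed as a remote spectator, and the tert-butyl groups as a source of mild strain.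

Gas-phase electronic energy is meant, measured from the first minimum, unless said otherwise. The calculation finds a 6.1 kcal/mol barrier in electronic energy. The path started from a single starting conformer. Beside it stands 5.7 kcal/mol as the free energy of activation at 298 K (low modes treated after Grimme). The forecast of 8.0 kcal/mol for the barrier in electronic energy proved 1.9 kcal/mol too high.

Now I follow the atoms. Pd2-C3 runs from 2.44 Å through 2.13 Å in the transition state to 2.04 Å. The forecast of 2.20 Å for the forming bond at the saddle point was 0.07 Å too long. Before the step C3-B1 is 1.65 Å, at the transition state 2.00 Å. For the breaking bond at the saddle point the forecast stood at 1.85 Å, 0.15 Å too short. The potential imitates ωB97M-V with def2-TZVPD. At the saddle point the four atoms on Pd2 pair off, C3 across from P5 and O6 across from C4. The angle C4-Pd2-O6 reads 169° at the transition state, against 173° before the step and 170° after the step. Before the step Pd2-O6 is 2.14 Å, at the transition state 2.15 Å. Before the step Pd2-P5 is 2.27 Å, at the transition state 2.33 Å, after the step 2.39 Å. The total of the angles between the oxygens at B1 goes from 329° before the step to 343° at the saddle and to 360° after the step.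

Last, I compare the two ends. The end lies 9.7 kcal/mol below the start in electronic energy. The guess for the end minus the start in electronic energy, -18.0 kcal/mol, turned out 8.3 kcal/mol too low. In free energy at 298 K, the end minus the start is -10.8 kcal/mol. That leaves 15.8 kcal/mol in electronic energy for the reverse step. No further arrangement of the groups round palladium was computed.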